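Here is the step: `[H]/N=C\[CH:6]=[N:3]\[CH2:1]O>>[H]/N=C\[CH:6]1[NH:3][CH:1]1O`.

The forecaster reasoned that a hydrogen shift between two directly bonded atoms would be a three-center process with poor orbital overlap. Before going on with that thought, I read the drawing myself. C1 carries H1 and the hydroxyl group, and it sits on N3. N3 is doubly bonded to C6. C6 carries the outer imine. On the right, C1, N3 and C6 make a three-membered ring. Both sides hold the same atoms, and nothing leaves. Two bonds form and one breaks. I write the list down and commit to it. C1-H1 breaks. N3-H1 forms. C1-C6 forms and closes the ring. C6-N3 drops to a single bond. The hydroxyl group stays on C1, and the outer imine stays on C6.

Back to the forecast. The forecaster argued that the three-membered ring would have to close in the same motion as the shift. The forecaster judged that both demands should add to the barrier. It reasoned that the conjugation between the two imines would be lost in the product. The forecaster concluded that the transition state would be late. The forecaster pictured H1 somewhat closer to N3 than to C1. It expected C1-H1 to be stretched past a normal bond length and N3-H1 to be near its final value. It guessed a figure for the barrier and a figure for each of these two lengths.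

Four things now wait for numbers: the barrier, two lengths and the look of the saddle point. I take the geometry now and save the energy for the end.

I start with the shape of the path. In the calculation, the path runs in one stage. Then I go to the saddle point itself. The optimised structure has a single imaginary frequency of 863i cm-1. Which atoms move in that mode? N3-H1 makes up 88% of the stretching of the three forming and breaking bonds in the imaginary mode. Beside it, C1-H1 makes up 8% of the stretching of the three forming and breaking bonds in the imaginary mode, and C1-C6 makes up 5% of the stretching of the three forming and breaking bonds in the imaginary mode.

Now the bond that breaks. The reactant has C1-H1 measuring 1.11 Å at the reactant end of the path, and the saddle point has C1-H1 measuring 1.16 Å at the transition state. The forecast of 1.35 Å for C1-H1 was 0.19 Å too long.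

I go to the nitrogen end of the hop. The product has N3-H1 measuring 1.02 Å at the product end of the path, and the saddle point has N3-H1 measuring 1.49 Å at the transition state. The forecast of 1.30 Å for N3-H1 was 0.19 Å too short.

One length remains, the new carbon-carbon bond. At the saddle point I find C1-C6 measuring 1.60 Å, and the product has C1-C6 measuring 1.51 Å at the product end of the path.

I need a second scale now. The bond orders are of Wiberg's kind, in the IAO basis and the charges are IAO charges, at B3LYP-D3(BJ)/def2-SVP. On that scale, the bond order of C1-C6 at the transition state, 0.75, is larger than that of N3-H1, 0.21. The saddle point also carries a bond order of 0.65 for C1-H1 at the transition state and a bond order of 1.21 for C6-N3.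

What happens to the charge on the travelling hydrogen? The calculation has a charge of 0.13 e on H1 at the reactant end of the path and a charge of 0.26 e on H1 at the transition state. For its new partner I read a charge of -0.26 e on N3 at the reactant end of the path and a charge of -0.43 e on N3 at the transition state.

How far has each bond come? C1-C6 has made 83% of its change in bond order. C1-H1 has made 30% of its change in bond order, and N3-H1 has made 23% of its change in bond order. At the transition state, C1-C6 is further along than C1-H1, and C1-C6 is further along than N3-H1 at the transition state. On average the three forming and breaking bonds stand at 45% of their change in bond order at the transition state. The blind forecast that the transition state would be late does not hold: the saddle point is central.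

Now the energies. Energies are given in electronic energy at ωB97M-V/def2-TZVP//B3LYP-D3(BJ)/def2-SVP in the gas phase, unless something else is named, and a barrier is counted from the minimum at the reactant end of the path. I take the two ends of the path to begin with, and there I find a reaction energy in electronic energy between the minima at the two ends of the path at ωB97M-V/def2-TZVP//B3LYP-D3(BJ)/def2-SVP in the gas phase that comes to 9.2 kcal/mol. Then I ask how high the saddle point stands. The calculation gives a barrier in electronic energy above the minimum at the reactant end of the path at ωB97M-V/def2-TZVP//B3LYP-D3(BJ)/def2-SVP in the gas phase that comes to 81.3 kcal/mol. The blind forecast of 65.0 kcal/mol for the barrier in electronic energy above the minimum at the reactant end of the path at ωB97M-V/def2-TZVP//B3LYP-D3(BJ)/def2-SVP in the gas phase was 16.3 kcal/mol too low.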